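You have two molecules in front of you, so start with what the drawing gives: an ester group on one reacting carbon, a benzene ring on the other: `CCOC(=O)[C:1]#[N+:5][S-:8].Fc1ccc([CH:4]=[O:2])cc1>>CCOC(=O)[C:1]1=[N:5][S:8][O:2][C@H:4]1c1ccc(F)cc1`.

The step drawn here, read from left to right, is a 1,3-dipolar cycloaddition of a nitrile sulfide to a carbonyl group.

This way round is one of two ways in which these two partners could add; calculation alone does not settle which way such partners take in an experiment.

What is the first molecule on the left? `CCOC(=O)[C:1]#[N+:5][S-:8]` is the nitrile sulfide, a chain of C1, N5 and S8 in which C1 and N5 share a triple bond, N5 carries a formal positive charge and S8 a formal negative charge. C1 bears the ethyl ester group directly, through the ester's carbonyl carbon. And its partner? `[O:2]=[CH:4]c1ccc(F)cc1` is an aldehyde: C4 holds a hydrogen, a double bond to O2 and a benzene ring, and that ring has a fluorine para to C4.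

Now the right side. What have you got there? A single molecule, `CCOC(=O)[C:1]1=[N:5][S:8][O:2][C@H:4]1c1ccc(F)cc1`, with a five-membered ring made of C1, N5, S8, O2 and C4, and with no formal charges. Which bonds are new? Two: C1-C4 forms between the two carbons, and S8-O2 forms between the sulfur of one partner and the oxygen of the other. Which are gone? No bond breaks outright. C1-N5 drops to a double bond, and C4-O2 drops to a single bond. What does C4 look like on this side? It has four single bonds, to C1, O2, its hydrogen and the benzene ring, and it is a stereocentre, drawn with one configuration.

The geometries come from B3LYP-D3(BJ)/def2-SVP and stay the same at both levels; the energies are electronic, in the gas phase; reaction energies are differences between the separate, relaxed molecules of the two sides.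

From B3LYP-D3(BJ)/def2-SVP to B3LYP-D3(BJ)/def2-TZVP this step's reaction energy goes from -16.1 kcal/mol to -17.3 kcal/mol; that is a shift of -1.2 kcal/mol.

Over 67 counted steps of this class, the same change of level shifts the reaction energy by +3.0 kcal/mol in the median, by +2.2 kcal/mol to +3.8 kcal/mol in eight of ten; this step, not one of those counted, lies under that span.

With a further step of this class in hand, the estimate of the reaction energy at B3LYP-D3(BJ)/def2-TZVP is the value at B3LYP-D3(BJ)/def2-SVP plus 3.0 kcal/mol; 0.8 kcal/mol is the margin (how far that span reaches from its median); the margin is on the shift between the two levels alone, not on how accurate either level is.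

Applied to this step, the rule turns -16.1 kcal/mol into -13.1 kcal/mol (plus 3.0 kcal/mol); at B3LYP-D3(BJ)/def2-TZVP the calculation gives -17.3 kcal/mol; the difference, 4.2 kcal/mol, is outside the margin; the rule aside, only 1.2 kcal/mol separates the value at B3LYP-D3(BJ)/def2-SVP from the value at B3LYP-D3(BJ)/def2-TZVP: the estimate lies further off than that. On the same geometries the more reliable ωB97M-V/def2-TZVP gives this step a reaction energy of -29.3 kcal/mol.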